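What barrier and what transition state belong to the step `[H]/N=[C:3]1\[CH:7](/[C:4](N)=N\[H])[C:2]1(C)C>>[H]/N=[C:3](\[C:4](N)=N/[H])[CH:7]=[C:2](C)C`?

The forecaster thought of a ring opening coupled to a migration, all in one concerted event. In the drawn reactant `[H]/N=[C:4](/N)[CH:7]1/[C:3](=N\[H])[C:2]1(C)C`, C2, C3 and C7 make up a three-membered ring; C3 carries an imine nitrogen, C7 carries the amidine carbon C4, and C2 carries two methyl groups. In the drawn product `[H]/N=[C:3]([CH:7]=[C:2](C)C)\[C:4](N)=N/[H]`, C3 keeps its imine nitrogen and now bears C4, while C7 and C2 are joined by a double bond. Reading across, C4-C7 breaks, C3-C2 breaks, C4-C3 forms and C2-C7 rises to a double bond.

The forecaster reasoned that opening C3-C2 would leave electron deficiency at C2 and that the two methyl groups would stabilize it well. It expected C3 to turn carbanion-like, stabilized by the electronegative nitrogen. The forecaster argued that C4 would suit the bridging role because its own nitrogens could spread charge over C7, C4 and C3. The forecaster judged that these aids would not make the step easy with three bonds changing at once in a distorted ring. A forecast for the barrier would rest on that balance. The forecaster pictured C4 roughly midway between C7 and C3 at the transition state. C4-C7 should be clearly stretched there, and C3-C2 should be stretched somewhat beyond it on the way from a ring bond to no bond at all. The forecaster reasoned that bond making and bond breaking would have come comparably far and that the energy released would be moderate, so the transition state should be central.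

Energies enter now: barriers are counted from the minimum at the reactant end of the path; unless something else is named they are given in electronic energy, in the gas phase, at M06-2X/def2-TZVP//B3LYP-D3(BJ)/def2-SVP. The step as a whole comes with a -16.9 kcal/mol reaction energy in electronic energy between the minima at the two ends of the path at M06-2X/def2-TZVP//B3LYP-D3(BJ)/def2-SVP in the gas phase. The climb comes out as a barrier of 85.1 kcal/mol in electronic energy above the minimum at the reactant end of the path at M06-2X/def2-TZVP//B3LYP-D3(BJ)/def2-SVP in the gas phase. The blind forecast of 44.0 kcal/mol for the barrier in electronic energy above the minimum at the reactant end of the path at M06-2X/def2-TZVP//B3LYP-D3(BJ)/def2-SVP in the gas phase came out 41.1 kcal/mol too low.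

Next come the two bonds that break. They start from a C4-C7 distance of 1.50 Å at the reactant end of the path and a C3-C2 distance of 1.46 Å. The optimised geometry then has a C4-C7 distance of 2.10 Å at the transition state. The forecast of 2.00 Å for C4-C7 came out 0.10 Å too short, which counts as a hit. For the ring bond, the same geometry has a C3-C2 distance of 1.58 Å. The forecast of 2.15 Å for C3-C2 came out 0.57 Å too long. The new bond comes in with a C4-C3 distance of 1.77 Å, and then comes a C4-C3 distance of 1.52 Å at the product end of the path. At the transition state, C4 thus lies nearer to C3 than the forecaster's guess of roughly midway had placed it.

Bonding comes next, and the bond orders are of Wiberg's kind, in the IAO basis and the charges are IAO charges, at B3LYP-D3(BJ)/def2-SVP. Three of the bonds carry a bond order of 0.52 for C4-C3 at the transition state, a bond order of 0.29 for C4-C7 and a bond order of 0.77 for C3-C2. The fourth bond of the step shows a bond order of 1.05 for C2-C7. C4-C3 stands at 54% of its change in bond order, C4-C7 stands at 71% of its change in bond order, and C3-C2 stands at 20% of its change in bond order. On average the three forming and breaking bonds stand at 48% of their change in bond order. Along the path C4-C7 changes before C3-C2, and along the path C4-C3 changes before C3-C2. The path runs in one stage. The blind forecast that the transition state would be central holds: the transition state is central.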